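I start with the drawing: `Fc1ccc(-c2cnc[c:4]([N:3]=[N+:8]=[N-:5])[n:1]2)cc1>>Fc1ccc(-c2cnc[c:4]3[n:3][n:8][n:5][n:1]23)cc1`. The azide chain N3, N8, N5 sits on C4. The ring nitrogen N1 sits next to C4. On the other side of N1 stands the carbon that bears the fluorophenyl group. A second ring nitrogen stands across the ring from N1. The fluorine sits at the far end of the phenyl ring. I fix the change now: N1-N5 forms, and no bond breaks. The product has a five-membered ring of four nitrogens and one carbon, fused onto the six-membered ring. The step drawn here, read from left to right, is an azide-tetrazole ring closure.

From these structures alone, what would the climb involve? The forecaster reasoned that the azide would have to bend from its straight line. It reasoned that N1 would have to give up part of its lone pair. The forecaster assumed that the ring framework would hold the two nitrogens close. The forecaster expected the second ring nitrogen to make N1 a weaker nucleophile and to add slightly to the barrier. The forecaster thought the fluorophenyl group and its fluorine would shift the balance slightly toward the open azide. It expected the gain of the tetrazole ring to be offset by what the azide would give up. The forecaster concluded that the closed form would lie slightly below the azide.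

Now I need the height of the climb. Unless the sentence names something else, read every energy as electronic energy at ωB97M-V/def2-TZVP on geometries from B3LYP-D3(BJ)/def2-SVP in the gas phase and every barrier as measured from the reactant at its lowest located minimum. In the calculation the closure faces a barrier of 20.7 kcal/mol at ωB97M-V/def2-TZVP//B3LYP-D3(BJ)/def2-SVP in the gas phase, in electronic energy, above the reactant at its lowest located minimum. The blind forecast of 21.0 kcal/mol for the barrier in electronic energy above the reactant at its lowest located minimum at ωB97M-V/def2-TZVP//B3LYP-D3(BJ)/def2-SVP in the gas phase turned out 0.3 kcal/mol too high, which counts as a hit.

Next I swap the method and keep the atoms where they are. Level after level on the same structures (the saddle point and the minima on both sides, from B3LYP-D3(BJ)/def2-SVP), the barrier in electronic energy above the reactant at its lowest located minimum in the gas phase reads 21.5 kcal/mol at B3LYP-D3(BJ)/def2-SVP, 21.7 kcal/mol at PBE0-D3(BJ)/def2-SVP, 23.1 kcal/mol at ωB97X-D/def2-SVP and 20.7 kcal/mol at ωB97M-V/def2-TZVP. I take the comparisons one at a time. In the first comparison, with B3LYP-D3(BJ)/def2-SVP as the reference, PBE0-D3(BJ)/def2-SVP//B3LYP-D3(BJ)/def2-SVP moves the barrier, counted from the reactant at its lowest located minimum, by no more than 0.2 kcal/mol, in electronic energy in the gas phase: the two values count as about the same. In the second comparison, with B3LYP-D3(BJ)/def2-SVP as the reference, ωB97X-D/def2-SVP//B3LYP-D3(BJ)/def2-SVP gives a barrier, counted from the reactant at its lowest located minimum, that is 1.6 kcal/mol higher, in electronic energy in the gas phase.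

Now I surround the molecule with a continuum. Going from the gas phase to a conductor-like polarizable continuum model of acetonitrile at B3LYP-D3(BJ)/def2-SVP, in electronic energy, moves the barrier, counted from the reactant at its lowest located minimum, by 1.0 kcal/mol: the two values count as about the same. With the second model of that solvent, going from the gas phase to the SMD (solvation model based on density) continuum model of acetonitrile at B3LYP-D3(BJ)/def2-SVP, in electronic energy, lowers the barrier, counted from the reactant at its lowest located minimum, by 1.8 kcal/mol. I repeat both models for the other solvent. Going from the gas phase to a conductor-like polarizable continuum model of toluene at B3LYP-D3(BJ)/def2-SVP, in electronic energy, moves the barrier, counted from the reactant at its lowest located minimum, by 0.5 kcal/mol: the two values count as about the same. With its second model, going from the gas phase to the SMD (solvation model based on density) continuum model of toluene at B3LYP-D3(BJ)/def2-SVP, in electronic energy, lowers the barrier, counted from the reactant at its lowest located minimum, by 1.1 kcal/mol.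

Where does the step lead? The closure shows a -1.7 kcal/mol reaction energy at ωB97M-V/def2-TZVP//B3LYP-D3(BJ)/def2-SVP in the gas phase, in electronic energy, between the minima at the two ends of the path. The step carries a -1.6 kcal/mol reaction energy at ωB97M-V/def2-TZVP//B3LYP-D3(BJ)/def2-SVP in the gas phase, in electronic energy, between the reactant and the product, each at its lowest located minimum. The closure also comes with a 4.3 kcal/mol reaction energy at B3LYP-D3(BJ)/def2-SVP in the gas phase, in electronic energy, between the minima at the two ends of the path. The blind forecast of -2.0 kcal/mol for the reaction energy in electronic energy between the reactant and the product, each at its lowest located minimum at ωB97M-V/def2-TZVP//B3LYP-D3(BJ)/def2-SVP in the gas phase turned out 0.4 kcal/mol too low, which counts as a hit.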